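In `C/[CH:1]=[CH:7]/[CH:6]=[CH:5]/c1ccccc1` a methyl group sits on C1 and a phenyl group on C5, the two ends of the diene. In `FC[CH:2]=[O:8]` a fluoromethyl group sits on the carbonyl carbon C2, which is double-bonded to O8. The step as drawn is `C/[CH:1]=[CH:7]/[CH:6]=[CH:5]/c1ccccc1.FC[CH:2]=[O:8]>>C[C@H:1]1[CH:7]=[CH:6][C@@H:5](c2ccccc2)[O:8][C@@H:2]1CF`. The step drawn here, read from left to right, is a hetero-Diels-Alder reaction of a diene with a heterodienophile. Two bonds form, C1-C2 and C5-O8. C7-C6 gains double-bond character, while C1-C7, C6-C5 and C2-O8 each drop to a single bond. The path treated here runs through an exo transition state, whose reacting atoms form a ring of six atoms.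

The forecaster reasoned that the carbon-oxygen double bond would be a poor partner for a hydrocarbon diene. It expected the fluoromethyl group to help somewhat by lowering the acceptor orbital of the carbonyl. The forecaster reasoned that two pi bonds would be traded for two sigma bonds, one of them a strong carbon-oxygen bond. It expected the lost conjugation of the diene to offset part of that gain. The forecaster concluded that the reaction should still release energy.

Several numbers can be quoted for one saddle point, all of them correct, and each needs its conventions stated. For what comes next, the level is ωB97M-V/def2-TZVP//B3LYP-D3(BJ)/def2-SVP in the gas phase, the energies are given in electronic energy and a barrier is counted from the separated molecules, unless something else is named. The calculation finds a barrier of 24.1 kcal/mol at ωB97M-V/def2-TZVP//B3LYP-D3(BJ)/def2-SVP in the gas phase, in electronic energy, above the separated molecules. The blind forecast of 32.0 kcal/mol for the barrier in electronic energy above the separated molecules at ωB97M-V/def2-TZVP//B3LYP-D3(BJ)/def2-SVP in the gas phase lies 7.9 kcal/mol over the calculated value.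

The next question is where the count starts. The two partners can also be taken as a complex, and this saddle point then stands at a barrier of 27.5 kcal/mol at ωB97M-V/def2-TZVP//B3LYP-D3(BJ)/def2-SVP in the gas phase, in electronic energy, above the complex of the two partners. For the distance between the two starting points, counted from the complex of the two partners the barrier in electronic energy at B3LYP-D3(BJ)/def2-SVP in the gas phase is 5.2 kcal/mol higher than counted from the separated molecules. One caution: in a basis of this size each partner borrows the other's basis functions once the two are close, which lowers the complex and the transition state by a few kcal/mol against the separated molecules (basis-set superposition).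

The method of calculation comes next. Keeping the structures of the saddle point and of the minima on both sides as B3LYP-D3(BJ)/def2-SVP gave them, the barrier in electronic energy above the separated molecules in the gas phase is 18.4 kcal/mol at B3LYP-D3(BJ)/def2-SVP, 26.6 kcal/mol at B3LYP/6-31G(d), 25.0 kcal/mol at M06-2X/def2-TZVP, 26.1 kcal/mol at ωB97X-D/def2-TZVP and 24.1 kcal/mol at ωB97M-V/def2-TZVP. Read as shifts, going from B3LYP-D3(BJ)/def2-SVP to B3LYP/6-31G(d)//B3LYP-D3(BJ)/def2-SVP, in electronic energy in the gas phase, raises the barrier, counted from the separated molecules, by 8.2 kcal/mol. In the same way, going from B3LYP-D3(BJ)/def2-SVP to M06-2X/def2-TZVP//B3LYP-D3(BJ)/def2-SVP, in electronic energy in the gas phase, raises the barrier, counted from the separated molecules, by 6.6 kcal/mol. The third comparison runs alike: going from B3LYP-D3(BJ)/def2-SVP to ωB97X-D/def2-TZVP//B3LYP-D3(BJ)/def2-SVP, in electronic energy in the gas phase, raises the barrier, counted from the separated molecules, by 7.7 kcal/mol.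

Continuum models of the solvent come last. Going from the gas phase to a conductor-like polarizable continuum model of acetonitrile at B3LYP-D3(BJ)/def2-SVP, in electronic energy, raises the barrier, counted from the separated molecules, by 1.1 kcal/mol. With the second model of that solvent, going from the gas phase to the SMD (solvation model based on density) continuum model of acetonitrile at B3LYP-D3(BJ)/def2-SVP, in electronic energy, raises the barrier, counted from the separated molecules, by 1.8 kcal/mol. For the other solvent, going from the gas phase to a conductor-like polarizable continuum model of toluene at B3LYP-D3(BJ)/def2-SVP, in electronic energy, moves the barrier, counted from the separated molecules, by 0.7 kcal/mol: the two values count as about the same. Its second model gives a further value: going from the gas phase to the SMD (solvation model based on density) continuum model of toluene at B3LYP-D3(BJ)/def2-SVP, in electronic energy, raises the barrier, counted from the separated molecules, by 1.6 kcal/mol.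

The step leads to the dihydropyran ring of `C[C@H]1C=C[C@@H](c2ccccc2)O[C@@H]1CF`. The path ends with a reaction energy of -18.2 kcal/mol at B3LYP-D3(BJ)/def2-SVP in the gas phase, in electronic energy, between the minima at the two ends of the path. The calculation also holds a reaction energy of -22.4 kcal/mol at ωB97M-V/def2-TZVP//B3LYP-D3(BJ)/def2-SVP in the gas phase, in electronic energy, between the minima at the two ends of the path. The two sides carry a reaction energy of -25.8 kcal/mol at ωB97M-V/def2-TZVP//B3LYP-D3(BJ)/def2-SVP in the gas phase, in electronic energy, between the separate, relaxed molecules of the two sides. The blind forecast of -15.0 kcal/mol for the reaction energy in electronic energy between the separate, relaxed molecules of the two sides at ωB97M-V/def2-TZVP//B3LYP-D3(BJ)/def2-SVP in the gas phase lies 10.8 kcal/mol over the calculated value.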